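In `C[SiH:3](C)[C@H:5]1[CH:2]=[CH:6][CH:8]=[C:7]1C(F)(F)F>>C[SiH:3](C)[C@@:7]1(C(F)(F)F)[CH:5]=[CH:2][CH:6]=[CH:8]1`, the bond to make is Si3-C7 and the bond to break is Si3-C5. As drawn, from left to right, this step is a [1,5]-sigmatropic shift of a silyl group around a cyclopentadiene ring.

What is the reactant? It is a five-membered carbon ring, read round as C5, C2, C6, C8, C7 and back to C5. C5 is its one saturated ring carbon. Two double bonds fill out the rest of the ring, one between C2 and C6 and one between C7 and C8, and a single bond joins C6 to C8.

What sits at the reacting atoms? C5 bears a hydrogen and the dimethylsilyl group, whose silicon, Si3, carries two methyl groups and a hydrogen of its own. C7 bears the trifluoromethyl group and no hydrogen. The other three ring carbons, C2, C6 and C8, each bear one hydrogen.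

Where does the silicon end up? C5 and C7 are directly bonded, so Si3 passes between adjacent ring carbons, and the ring stays intact at five atoms. Si3 keeps both methyl groups and its hydrogen.

What is new in the product? C7 now bears Si3 and the trifluoromethyl group on one saturated carbon, and C5 bears its hydrogen alone. C5-C2 rises to a double bond and C8-C6 rises to a double bond. C6-C2 drops to a single bond and C7-C8 drops to a single bond.

Gas phase, electronic energies, barriers from the reactant at its lowest located minimum; the geometries come from B3LYP-D3(BJ)/def2-SVP. Between B3LYP/def2-SVP and B3LYP-D3(BJ)/def2-SVP this step's barrier moves by -0.8 kcal/mol: from 16.5 kcal/mol to 15.7 kcal/mol. For that change the class's median is -0.4 kcal/mol over 212 steps computed alike; eight of ten lie between -1.1 kcal/mol and +0.4 kcal/mol; this step lies inside that span. The class's median move, -0.4 kcal/mol, is small: what counts on a next step of this class computed alike is the allowance: the barrier at B3LYP/def2-SVP with the median added came within 0.8 kcal/mol of the barrier at B3LYP-D3(BJ)/def2-SVP in eight of ten or more of these steps. Held against this step: the sum, 16.1 kcal/mol, lies 0.4 kcal/mol from the barrier at B3LYP-D3(BJ)/def2-SVP, 15.7 kcal/mol: inside the allowance.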